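Let us begin with what the forecaster could see: the drawn structures and the bonds that change. What could it not see? Any number from the calculation. So read the reaction as it saw it: `FC(F)[C:8]#[N+:1][S-:3].C[C:5](C)=[CH:7]OC(F)(F)F>>C[C:5]1(C)[S:3][N:1]=[C:8](C(F)F)[C@H:7]1OC(F)(F)F`. The step drawn here, read from left to right, is a 1,3-dipolar cycloaddition of a nitrile sulfide to an alkene. Partner A is `FC(F)[C:8]#[N+:1][S-:3]`, which bears N1, S3 and C8, and partner B is `C[C:5](C)=[CH:7]OC(F)(F)F`, which bears C5 and C7.

Now read the structures with me. In partner A a chain of three atoms runs from C8 through N1 to S3, with a formal plus charge on N1 and a formal minus charge on S3. C8 also carries the difluoromethyl group. In partner B, C5 carries two methyl groups, and C7 carries a hydrogen and the oxygen of the trifluoromethoxy group. Which bonds must form? C8-C7 forms and S3-C5 forms, so a ring closes. C7-C5 drops to a single bond, and C8-N1 is drawn triple in partner A and double in the product. The product is a five-membered ring.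

What would you forecast from this alone? The forecaster reasoned that the difluoromethyl group would lower the acceptor orbital of the dipole. It reasoned that the oxygen on C7 would raise the donor orbital of the alkene, and it thought the trifluoromethyl group would damp that donation. The forecaster argued that the two methyl groups on C5 should push the barrier up. It reasoned that a nitrile sulfide should pay a small distortion cost, and that this would hold the barrier down. The forecaster guessed a single figure for the barrier from these effects. What about the lengths? The forecaster pictured C8-C7 as a carbon-carbon bond forming between two trigonal centres, but it was mistaken about C8, which is linear in partner A. It expected S3-C5 to be the longer contact, since that bond should be less advanced and should also end up longer in the product. The forecaster concluded that one bond advanced and one still loose would give a central transition state.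

Now turn to the calculation. What happens along the path? Along the path the bonds change in one stage. The saddle point on that path carries a single imaginary frequency of 366i cm-1. Take the carbon-carbon contact there: the optimised structure has a C8-C7 distance of 2.16 Å at the transition state. The forecast of 2.15 Å for C8-C7 was 0.01 Å too short, which counts as a hit. The contact to sulfur comes next, with an S3-C5 distance of 2.92 Å. The forecast of 2.65 Å for S3-C5 was 0.27 Å too short. In the finished ring you find a C8-C7 distance of 1.52 Å at the product end of the path and an S3-C5 distance of 1.88 Å.

How far have the two new bonds come at the saddle point? For that question you need a measure: charges are IAO charges and bond orders are Wiberg bond orders in the IAO basis, at B3LYP-D3(BJ)/def2-SVP. You can read C8-C7 with a bond order of 0.30 at the transition state and S3-C5 with a bond order of 0.22. The two bonds drawn as multiple bonds stand at C8-N1 with a bond order of 2.17 and C7-C5 with a bond order of 1.56. C8-C7 has covered 31% of the way to its product bond order, and S3-C5 has covered 23% of the way to its product bond order. On average the two forming bonds stand at 27% of their change in bond order. The blind forecast that the transition state would be central does not hold: this is an early transition state.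

Has charge passed between the partners by that point? Partner A has taken up 0.04 e of charge at the transition state, and partner B has given up 0.04 e of charge at the transition state. You can also watch one atom: the path starts with a charge of -0.06 e on S3 at the reactant end of the path and arrives at a charge of 0.01 e on S3 at the transition state.

Now for the energies. Energies are given in electronic energy at ωB97M-V/def2-TZVP//B3LYP-D3(BJ)/def2-SVP in the gas phase, unless something else is named, and a barrier is counted from the complex of the two partners. Begin with the frontier orbitals of the two partners: the gap from the HOMO of partner A to the LUMO of partner B at B3LYP-D3(BJ)/def2-SVP, 6.9 eV, is larger than the gap from the HOMO of partner B to the LUMO of partner A at B3LYP-D3(BJ)/def2-SVP, 5.3 eV. What does it cost to bend the partners into shape? The electronic distortion energy of partner B at B3LYP-D3(BJ)/def2-SVP in the gas phase, 8.4 kcal/mol, is smaller than that of partner A, 13.9 kcal/mol. Opposite that cost stands an electronic interaction energy of -17.9 kcal/mol between the two distorted partners at the transition state at B3LYP-D3(BJ)/def2-SVP in the gas phase. The whole step comes out with a -47.8 kcal/mol reaction energy in electronic energy between the minima at the two ends of the path at ωB97M-V/def2-TZVP//B3LYP-D3(BJ)/def2-SVP in the gas phase.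

And how high is the pass? Counted from the separated molecules, the step shows a barrier of 4.3 kcal/mol in electronic energy above the separated molecules at B3LYP-D3(BJ)/def2-SVP in the gas phase. From the complex, the step has a barrier of 17.3 kcal/mol in electronic energy above the complex of the two partners at ωB97M-V/def2-TZVP//B3LYP-D3(BJ)/def2-SVP in the gas phase. The blind forecast of 11.0 kcal/mol for the barrier in electronic energy above the complex of the two partners at ωB97M-V/def2-TZVP//B3LYP-D3(BJ)/def2-SVP in the gas phase was 6.3 kcal/mol too low.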